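Look at the open chain `C[C:9](C)=[C:8](O)/[C:2](O)=[CH:6]\N` and read the groups off with me. C9 carries two methyl groups and is double-bonded to C8. C8 bears a hydroxyl group and is joined by a single bond to C2, which bears a hydroxyl group of its own. C2 is double-bonded to C6, and C6 holds one hydrogen and the amino group. So you have four carbons in a row, with a double bond at each end of the row.

Now look at `C[C:9]1(C)[C:8](O)=[C:2](O)[C@H:6]1N`. What has to happen? The two ends of the row meet: C9-C6 forms. C8-C9 drops to a single bond, C2-C6 drops to a single bond, and C8-C2 rises to a double bond. How many atoms take part at the saddle point? Four: there the reacting atoms C9, C8, C2 and C6 form a ring of four atoms.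

The saddle point and the minima on both sides of it were optimised at B3LYP-D3(BJ)/def2-SVP; every other level is a single point on those geometries. That leaves you with questions. How high is the climb to this saddle point? How much does the number move when the level changes, and what does the dispersion term do to it?

A convention comes before any number: barriers are counted from the minimum at the reactant end of the path; unless something else is named they are given in electronic energy, in the gas phase, at B3LYP-D3(BJ)/def2-SVP.

For the climb itself, the calculation finds that on the geometries optimised at B3LYP-D3(BJ)/def2-SVP, the saddle point's and those of the minima on both sides, the barrier in electronic energy above the minimum at the reactant end of the path in the gas phase comes to 46.6 kcal/mol at B3LYP/def2-SVP, 50.2 kcal/mol at M06-2X/def2-TZVP and 45.9 kcal/mol at B3LYP-D3(BJ)/def2-SVP.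

And the other side of the step, from chain to closed product? Here the calculation gives a reaction energy of 13.9 kcal/mol in electronic energy between the minima at the two ends of the path at B3LYP/def2-SVP//B3LYP-D3(BJ)/def2-SVP in the gas phase. Next it gives a reaction energy of 13.9 kcal/mol in electronic energy between the minima at the two ends of the path at B3LYP-D3(BJ)/def2-SVP in the gas phase. Then it gives a reaction energy of 11.8 kcal/mol in electronic energy between the minima at the two ends of the path at M06-2X/def2-TZVP//B3LYP-D3(BJ)/def2-SVP in the gas phase.

Now turn to the shifts of the barrier. As for the dispersion term, at B3LYP-D3(BJ)/def2-SVP, in electronic energy, the D3(BJ) dispersion term moves the barrier, counted from the minimum at the reactant end of the path, by 0.7 kcal/mol, which counts as about the same. As for the change of functional and basis set, going from B3LYP-D3(BJ)/def2-SVP to M06-2X/def2-TZVP//B3LYP-D3(BJ)/def2-SVP, in electronic energy in the gas phase, raises the barrier, counted from the minimum at the reactant end of the path, by 4.3 kcal/mol.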